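How high is the barrier of this step? Before any number, look at the drawing.

`[Pd:4](<-[P:2](C(C)(C)C)(C(C)(C)C)C(C)(C)C)([Cl:6])[C@H:5]([CH2:1]c1cc(ccn1)C#Cc1ccc(cc1)CCC(O)=O)C(=O)OC>>[PdH:4]<-1([Cl:6])(<-[CH:1](c2nccc(C#Cc3ccc(cc3)CCC(O)=O)c2)=[CH:5]1C(=O)OC)<-[P:2](C(C)(C)C)(C(C)(C)C)C(C)(C)C`

The step is the loss of a beta hydrogen from a palladium alkyl to the metal. In the drawing Pd4-H1 forms while C1-H1 breaks; C1 joins Pd4 as part of the bound alkene. OrbMol v2 (a neural network potential) provided energies and geometries. At the start Pd4 holds tri-tert-butylphosphine and chloride. The alkyl carbon C5 is a stereocentre; it carries a methyl ester and is bonded to C1, which bears a pyridine ring. The ring nitrogen stands beside the carbon bonded to C1. From that ring an alkyne runs to a benzene ring, and a propanoic acid chain hangs on the far end of the benzene ring. Those outer groups stay untouched in the drawn change, for every bond made or broken lies around Pd4, C1, C5 and H1.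

The drawing leaves some questions open. Does the metal already touch the hydrogen at the start? At the start H1 and C1 are held by Pd4 in an agostic contact, which the drawing omits. Which groups face each other across Pd4? On Pd4, C5 lies opposite P2 at the start and the former H1 opposite Cl6 at the end, and no rearranged form was calculated. How do the ester and the pyridine end up on the alkene? The bound alkene ends with its two groups on opposite sides of the double bond.

Now walk through the points, starting with the hydrogen on its way across. C1-H1 is 1.23 Å in the reactant form and 1.62 Å at the saddle. Pd4-H1 passes from 1.54 Å at the saddle to 1.51 Å in the product form. At the saddle point the angle C1-H1-Pd4 is 90°, in the product form 74°. Then turn to the metal and its carbons. Pd4-C1 is 2.26 Å in the reactant form and 2.24 Å at the saddle. Pd4-C5 is 2.05 Å in the reactant form, 2.16 Å in the transition state and 2.30 Å in the product form. At the transition state C5-C1 is 1.40 Å; it is 1.47 Å in the reactant form and 1.36 Å in the product form. The remaining contacts on the metal complete the picture. Pd4-P2 passes from 2.38 Å in the reactant form to 2.33 Å in the transition state and to 2.29 Å in the product form. At the transition state Pd4-Cl6 reads 2.38 Å; it is 2.33 Å in the reactant form and 2.42 Å in the product form.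

Now the energies, and first where they come from. OrbMol v2 approximates ωB97M-V/def2-TZVPD; a small network taught at that level on like steps corrected the electronic energies. Electronic energies include no zero-point energy, while a hydrogen moves in this step. Barriers start from the starting minimum, in gas-phase electronic energy. The step climbs over a barrier of 1.8 kcal/mol. The barrier is that of one starting conformer. The end lies at -0.9 kcal/mol against the start, which counts as level. In one direction, forward or back, the barrier is near the error of the method.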